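An acyl azide sits on a cyclopropane carbon, and a para-chlorophenyl group sits on that same carbon: `O=[C:8]([N:1]=[N+:5]=[N-:7])[C:2]1(c2ccc(Cl)cc2)CC1>>[N:7]#[N:5].O=[C:8]=[N:1][C:2]1(c2ccc(Cl)cc2)CC1`.

The step drawn here, read from left to right, is a Curtius rearrangement.

Start with the reactant. C8 is the carbonyl carbon, and it has three neighbours: the oxygen, the azide nitrogen N1 and the ring carbon C2. The azide is a chain of three nitrogens, N1, N5 and N7. N1 is joined to C8 by a single bond and to N5 by a double bond. N5 carries a formal plus charge, N7 carries a formal minus charge, and the bond between them is drawn double. The molecule as a whole is neutral. C2 is a quaternary carbon with four carbon neighbours: C8, the attachment carbon of the aryl ring and two methylene carbons. Those two methylene carbons and C2 make up a three-membered ring. The chlorine stands para to C2 on the aryl ring. Neither C2, C8 nor any of the azide nitrogens bears a hydrogen.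

Two bonds break: C2-C8 and N1-N5. One bond forms: C2-N1. Two more bonds change order: C8-N1 rises to a double bond, and N5-N7 rises to a triple bond. One molecule goes in and two come out. N5 and N7 leave as neutral dinitrogen. In the isocyanate, C2 bears N1 in place of C8 and still holds its aryl group and its three-membered ring, while C8 bears just the oxygen and N1, with a double bond to each.

Barriers from the reactant at its lowest located minimum, in electronic energy, in the gas phase, on geometries optimised at B3LYP-D3(BJ)/def2-SVP.

-5.5 kcal/mol: by so much this step's barrier moves from B3LYP-D3(BJ)/def2-SVP, 38.1 kcal/mol, to B3LYP-D3(BJ)/def2-TZVP, 32.6 kcal/mol.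

In its class, 203 steps computed alike, the same change comes to -5.7 kcal/mol in the median and to between -6.8 kcal/mol and -5.2 kcal/mol in eight of ten: this step lies inside that span.

The barrier at B3LYP-D3(BJ)/def2-SVP with the class's median added came within 1.1 kcal/mol of the barrier at B3LYP-D3(BJ)/def2-TZVP in eight of ten or more of these steps: allow for as much on a next step of the class.

Held against this step: the sum, 32.4 kcal/mol, lies 0.2 kcal/mol from the barrier at B3LYP-D3(BJ)/def2-TZVP, 32.6 kcal/mol: inside the allowance.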